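The bonds to make and break carry their atom labels in this drawing: `CO[C:5]1=[CH:9][C:3](=O)[C@@H:4]1[Si](C)(C)C>>CO/[C:5]([CH:9]=[C:3]=O)=[CH:4]/[Si](C)(C)C`. The step drawn here, read from left to right, is an electrocyclic ring opening of a cyclobutenone to a vinylketene. The starting material is a four-membered carbon ring made up of C3, C4, C5 and C9. C3 is the ring's carbonyl carbon. C5 carries the methoxy group and is double-bonded to C9, which carries one hydrogen. C4 carries one hydrogen and the trimethylsilyl group, and it is the molecule's one stereocentre. C3-C4 breaks, and the ring opens into an open chain. C3-C9 rises to a double bond, C9-C5 drops to a single bond, and C5-C4 rises to a double bond. In the product, C3 is the ketene carbon, double-bonded to both its oxygen and C9. C4 is an alkene carbon and no longer a stereocentre. As drawn, the methoxy and trimethylsilyl groups stand on opposite sides of C5-C4. Each barrier stands above the reactant at its lowest located minimum; one level serves throughout, B3LYP-D3(BJ)/def2-SVP, and the energies are electronic; nothing was optimised in a solvent model: the gas-phase geometries are kept, and the energy in such a model is computed on them as they are. In the gas phase this step's barrier is 21.1 kcal/mol; in a conductor-like polarizable continuum model of toluene it is 22.3 kcal/mol; that makes a shift of +1.2 kcal/mol. In the class as counted, 919 steps, the same change of medium shifts the barrier by +0.8 kcal/mol in the median, and by +0.3 kcal/mol to +1.1 kcal/mol in eight of ten; this step, itself counted, lies above that span. With a further step of the class in view, to get the barrier in the conductor-like model of toluene, add 0.8 kcal/mol to the one in the gas phase, plus or minus 0.5 kcal/mol, the farthest that the span runs from its median; the margin takes up the spread of the shift: how near a continuum model comes to a real solvent is another matter; with 0.5 kcal/mol of margin on 0.8 kcal/mol, eight cases of ten share the sign of the shift, while its size runs from +0.3 kcal/mol to +1.1 kcal/mol. On the present step 21.1 kcal/mol plus 0.8 kcal/mol comes out at 21.9 kcal/mol, and the calculation in the conductor-like model of toluene has 22.3 kcal/mol, a distance of 0.4 kcal/mol, inside the margin; with nothing added the gap would be 1.2 kcal/mol; the margin goes by the span's longer side, so a step past the end that lies nearer the median may still be inside it.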